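Where on its path does the saddle point of this step lie, how does that go with the reaction energy, and does the step stand with its class?

The groups on the reacting atoms can be read from the reaction as drawn: `C/[N:1]=[N+:3](\C)[N-:4]c1ccccc1.FC(F)(F)[C:7]#[CH:9]>>C[N:1]1[N:3](C)[N:4](c2ccccc2)[CH:9]=[C:7]1C(F)(F)F`. The step drawn here, read from left to right, is a 1,3-dipolar cycloaddition of an azimine to an alkyne.

In the azimine the chain of three nitrogens runs N1, N3, N4. N1 carries a methyl group and is joined to N3 by a double bond. N3, the middle atom, carries the second methyl group and the formal positive charge. N4 carries the phenyl group and the formal negative charge, so the two ends of the chain bear different groups. The alkyne is a terminal one: C7 carries the trifluoromethyl group, C9 carries a single hydrogen, and a triple bond joins the two carbons.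

The drawing pairs the ends in one way. N1, with its methyl group, meets C7, with its trifluoromethyl group; N4, with its phenyl group, meets C9, with its hydrogen. Two bonds form, N1-C7 and N4-C9. N1-N3 drops to a single bond, and C7-C9 drops to a double bond. N3-N4 is drawn single on both sides, and no bond of the drawing breaks.

The product holds one new ring of three nitrogens and two carbons, in the sequence N1, N3, N4, C9, C7. The one double bond of this ring lies between C9 and C7. The methyl group on N1 and the trifluoromethyl group on C7 stand on neighbouring ring atoms, and the phenyl group on N4 stands next to the hydrogen on C9. N3 keeps its methyl group, between N1 and N4. The product as drawn carries no formal charges.

At the saddle point the reacting atoms N1, N3, N4, C9 and C7 form a ring of five atoms.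

A bond's progress is the share made of its change in Wiberg bond order from end to end of the path; the energies, electronic, in the gas phase, at B3LYP-D3(BJ)/def2-SVP, count from the complex of the two partners. The barrier comes to 15.8 kcal/mol, the reaction energy to -47.2 kcal/mol. The saddle point has N1-C7 at 2.10 Å (bond order 0.36) and N4-C9 at 2.15 Å (bond order 0.34). The 158 steps of its class, computed alike, have a median of 30% for how far the two forming bonds have come at the saddle point, and eight of ten lie between 28% and 32%; here it is 32% on the mean: this step lies at the upper edge of that span, within a point of its end. These steps split at their median reaction energy, -51.5 kcal/mol: the more downhill half has its saddle points at a median of 29%, the other half at 30%: within a point of each other: in this class the two halves do not part; this step is of the less downhill half. Its class beside two others computed alike, in the order of their median reaction energies; each gives that median and the median of how far the bonds have come at the saddle points: this step's class, 158 steps: -51.5 kcal/mol, 30%; a propargyl Claisen-type [3,3]-sigmatropic rearrangement to an allene, 120 steps: -24.9 kcal/mol, 38%; a loss of dinitrogen from a 2,5-disubstituted tetrazole to a nitrile imine, 74 steps: +20.4 kcal/mol, 68%. In this step's class the bonds have come within 2 points of the class's median in eight of ten or more of the steps: so much to allow for on a next step of the class.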